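I start with the drawing: `COC(=O)C[N:6]=[N+:7]=[N-:4].CCN(C)[C:8]#[N:2]>>CCN(C)[c:8]1[n:6](CC(=O)OC)[n:7][n:4][n:2]1`. On the left, N6 carries a methylene group, and that methylene carries the ester group. N7 sits in the middle of the azide chain, and N4 is its bare end. On the right, C8 carries an amino nitrogen with an ethyl and a methyl group on it. N2 is the bare end of the cyano group. The step drawn here, read from left to right, is a 1,3-dipolar cycloaddition of an organic azide to a cyano group. Two bonds form: N6-C8 and N4-N2. On the right of the arrow, C8, N6, N7, N4 and N2 make a ring of five atoms. That settles the structures.

One saddle point lies between the two ends, so I ask about its height. What number do I call the barrier? Does that number move with the kind of energy? Does it move with the starting point of the count?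

I fix my terms now. Unless something else is named, an energy here is an electronic energy at ωB97M-V/def2-TZVP on geometries from B3LYP-D3(BJ)/def2-SVP in the gas phase and a barrier is counted from the separated molecules. The calculation gives a 25.6 kcal/mol barrier at ωB97M-V/def2-TZVP//B3LYP-D3(BJ)/def2-SVP in the gas phase, in electronic energy, above the separated molecules. That is my base number, and I go on from it one kind of energy at a time. Zero-point energy comes next and brings a 27.0 kcal/mol barrier at ωB97M-V/def2-TZVP//B3LYP-D3(BJ)/def2-SVP in the gas phase, in electronic energy with zero-point energy, above the separated molecules. The enthalpy of activation is the heat content of the saddle point minus that of the starting molecules, with vibrational, rotational and translational energy counted in. Here I note a 26.3 kcal/mol barrier at ωB97M-V/def2-TZVP//B3LYP-D3(BJ)/def2-SVP in the gas phase, in enthalpy, above the separated molecules. Free energy is my next entry, with a 40.4 kcal/mol barrier at ωB97M-V/def2-TZVP//B3LYP-D3(BJ)/def2-SVP in the gas phase, in free energy (harmonic, 1 atm), above the separated molecules. I turn to the treatment of the low modes and write down a 41.3 kcal/mol barrier at ωB97M-V/def2-TZVP//B3LYP-D3(BJ)/def2-SVP in the gas phase, in free energy (low modes after Grimme, 1 atm), above the separated molecules. The standard state is the last change of this kind, and it brings a 39.4 kcal/mol barrier at ωB97M-V/def2-TZVP//B3LYP-D3(BJ)/def2-SVP in the gas phase, in free energy (low modes after Grimme, 1 M), above the separated molecules.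

Now the starting point. The two partners can also form a complex, and I move the zero there. The calculation then shows a 32.9 kcal/mol barrier at ωB97M-V/def2-TZVP//B3LYP-D3(BJ)/def2-SVP in the gas phase, in electronic energy, above the complex of the two partners. With the same zero, I also write down a 34.4 kcal/mol barrier at ωB97M-V/def2-TZVP//B3LYP-D3(BJ)/def2-SVP in the gas phase, in free energy (low modes after Grimme, 1 M), above the complex of the two partners.

I take one more look at the gap between the two zeros. Counted from the complex of the two partners the barrier in electronic energy at B3LYP-D3(BJ)/def2-SVP in the gas phase is 10.6 kcal/mol higher than counted from the separated molecules. The depth of the complex is no sharp number here: in a double-zeta basis close partners borrow each other's basis functions, and that lowers both the complex and the transition state by a few kcal/mol against the separated molecules.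

Where does the step lead? I arrive at the ring.

I note a -23.8 kcal/mol reaction energy at B3LYP-D3(BJ)/def2-SVP in the gas phase, in electronic energy, between the minima at the two ends of the path.

I also note a -27.4 kcal/mol reaction energy at ωB97M-V/def2-TZVP//B3LYP-D3(BJ)/def2-SVP in the gas phase, in electronic energy, between the minima at the two ends of the path.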